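`COc1ccc([CH:6]=[N+:1]=[N-:5])cc1.Br[C:3]#[CH:4]>>COc1ccc([C@@H:6]2[N:1]=[N:5][C:3](Br)=[CH:4]2)cc1`

`COc1ccc([CH:6]=[N+:1]=[N-:5])cc1.C[C:3]#[CH:4]>>COc1ccc([C@H:6]2[N:1]=[N:5][C:3](C)=[CH:4]2)cc1`

The two reactions shown share their class: either one, taken from left to right as drawn, is a 1,3-dipolar cycloaddition of a diazo compound to an alkyne.

Same in both reactions: the left-hand side has the same diazo compound, with a para-methoxyphenyl ring and one hydrogen on C6. C6 is doubly bonded to N1, N1 is doubly bonded to N5, and N1 carries a formal positive charge and N5 a formal negative one. Its partner on the left is an alkyne with a triple bond between C3 and C4, and C4 holds a hydrogen. The right-hand side is a single molecule in each case, a five-membered ring of C6, N1, N5, C3 and C4. Two bonds are new: C6-C4 forms and N5-C3 forms. Nothing drawn is lost outright. C6-N1 drops to a single bond, C4-C3 drops to a double bond, and the formal charges on N1 and N5 are gone. The one changed group is the substituent on C3: a bromine atom in the bromo member, a methyl group in the methyl member. On the left it sits on an alkyne carbon. On the right it sits on the same atom, now a ring carbon bonded to N5. Either way, it is directly on an atom whose bonds change.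

Lower means more negative or less positive, and a lower member is named only where the two differ by more than 1.0 kcal/mol; reactants and products keep the structures optimised at B3LYP-D3(BJ)/def2-SVP, where their harmonic frequencies are computed as well; only the kind of energy changes; level and medium stay B3LYP-D3(BJ)/def2-SVP and the gas phase; both reaction energies are defined alike: the difference between the separate, relaxed molecules of the two sides, with the left-hand side subtracted; the conditions behind a free energy are an ideal gas at 1 atm for each molecule, and 298.15 K; a product that is one molecule has less free motion than the two reactants had, and only the free energy counts that loss of entropy.

In electronic energy the reaction energy of the bromo member is -53.7 kcal/mol and that of the methyl member -49.3 kcal/mol: a difference of 4.4 kcal/mol, and the bromo member lies lower.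

In free energy, -38.1 kcal/mol is computed as the reaction energy of the bromo member, -33.0 kcal/mol as that of the methyl member: a difference of 5.1 kcal/mol, and the bromo member lies lower.

The difference, the methyl member's reaction energy less the bromo member's, is itself a reaction energy: that of a formal exchange, the methyl member's reaction run forwards and the bromo member's run backwards.

As the kind of energy changes, the bromo member's reaction energy shifts by +15.6 kcal/mol, the methyl member's by +16.3 kcal/mol; the difference reads +4.4 kcal/mol in electronic energy and +5.1 kcal/mol in free energy and so changes by 0.7 kcal/mol.

In this class, where 329 pairs of 315 reactions are counted, the median sizes are 17.5 kcal/mol for the shift of a reaction energy and 0.5 kcal/mol for the change of a difference; in eight pairs out of ten the change stays at 1.3 kcal/mol or less; ranking is possible in electronic energy for 261 pairs: in free energy the ranking comes out the same in 231, opposite in none, too close to call in 30; this pair is part of that count.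

If a further pair from the class is to be judged, take the difference as it stands in electronic energy and use that value in free energy: eight pairs out of ten stay within 1.3 kcal/mol; the ranking is kept in 231 of 261 ranked pairs; one reaction energy alone shifts by 17.5 kcal/mol in the median, at least double the 0.5 kcal/mol of a difference; what is measured is the change of the kind of energy, not the error of the harmonic treatment.

Carried over unchanged, this pair's difference would be off by 0.7 kcal/mol, within the 1.3 kcal/mol allowed; in electronic energy as in free energy, the lower reaction energy belongs to the bromo member.

How often such an estimate holds was counted on some computed cases of the class; for further cases it may hold less often.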